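The drawing comes first: `C[CH:3]=O.C/[N:6]=[CH:2]/O>>C[NH:6][CH:2](O)[C:3](C)=O`. In the aldehyde `C[CH:3]=O`, the carbonyl carbon C3 carries a methyl group, the carbonyl oxygen and the hydrogen H3. In the partner `C/[N:6]=[CH:2]/O`, C2 carries a hydroxyl group and one hydrogen and is double-bonded to N6, and N6 carries a methyl group. This step is classed by the bonds that change in it: a carbon-carbon bond forms, a hydrogen-nitrogen bond forms, a carbon-hydrogen bond breaks and a carbon-nitrogen double bond becomes a single bond; the other members are steps that start from two molecules, taken from a public data set and computed anew, that share this pattern. The class takes in which changing bonds share an atom and leaves out all else in a structure; in size the members go up to 10 non-hydrogen atoms.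

Read plainly, the aldehyde adds across the carbon-nitrogen double bond of its partner: its carbonyl carbon goes to one end of that bond and its aldehyde hydrogen to the other. Between the named atoms, C3-H3 breaks, the new bond N6-H3 forms on the nitrogen, the new bond C2-C3 joins the two molecules, and C2-N6 drops to a single bond. At the saddle point the reacting atoms C2, C3, H3 and N6 form a ring of four atoms. The product `C[NH:6][CH:2](O)[C:3](C)=O` is one molecule with a new carbon-carbon link: C3 is now a ketone carbon bearing the methyl group, its oxygen and C2; C2 bears the hydroxyl group, one hydrogen, N6 and C3; and N6 is an amine nitrogen bearing the methyl group, the former H3 and C2.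

Gas phase, electronic energies, barriers from the separated molecules; the geometries come from B3LYP-D3(BJ)/def2-SVP. The barrier of this step: 70.5 kcal/mol at B3LYP-D3(BJ)/def2-SVP; 76.1 kcal/mol at ωB97M-V/def2-TZVP; the move, +5.6 kcal/mol. Its class, 76 steps computed alike, has a median of +3.7 kcal/mol for that change, with eight of ten from +1.5 kcal/mol to +6.8 kcal/mol: this step lies inside that span. Take the barrier at B3LYP-D3(BJ)/def2-SVP of a next step computed alike and add the median of its class; the barrier at ωB97M-V/def2-TZVP should lie within 3.1 kcal/mol of that: it held in eight of ten or more of these steps. With nothing added this step's barriers at B3LYP-D3(BJ)/def2-SVP and at ωB97M-V/def2-TZVP lie 5.6 kcal/mol apart; once the median is added the distance is 1.9 kcal/mol (the sum: 74.2 kcal/mol): within the allowance. The 76 steps counted include this step.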